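The reactant `[CH2:5]=[C:8]([CH:6]=[O:2])[O:1]N` is one molecule in which the carbon C8 bears three groups: a terminal methylene group at C5, joined to it by a double bond, an aldehyde group whose carbon is C6, and an aminooxy group attached through the oxygen O1. The aldehyde carbon C6 carries the hydrogen H6 and the carbonyl oxygen O2. Two reactions are drawn for this one structure, and each gives a single product with a three-membered ring.

Channel 2 is written as `NO[C:8]([CH:6]=O)=[CH2:5]>>NO[CH:8]1[C:6](=O)[CH2:5]1`. In the reactant H6 sits on C6, and in the product it sits on C8. C6-H6 breaks and C8-H6 forms. C6-C5 forms as well, which gives a ring of C8, C6 and C5 in which C6 keeps its carbonyl oxygen. C8-C5 drops to a single bond. The product is `NOC1CC1=O`.

Channel 1 is written as `C=[C:8]([O:1]N)[CH:6]=[O:2]>>C=[C:8]1[O:2][CH:6]1[O:1]N`. Here it is the aminooxy oxygen that changes its place between the two drawn structures. C8-O1 breaks and C6-O1 forms. C8-O2 forms too, which gives a ring of C8, O2 and C6, and C6-O2 drops to a single bond. The methylene group stays doubly bonded to C8, and the product is `C=C1OC1ON`. In each channel the reacting atoms form a ring of four atoms at the transition state.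

From the structures alone, the forecaster reasoned that a migrating hydrogen has no lone pair and could bridge two carbons only in a tight three-centre arrangement with little electronic help. It reasoned that channel 2 would also give up the conjugation between the alkene and the carbonyl group, and that the aminooxy group would do little for a hydrogen arriving at C8. The forecaster argued that an oxygen with lone pairs should bridge C8 and C6 more comfortably, and that the nitrogen on O1 could feed electron density toward an oxygen partly detached from C8. The aminooxy group was also expected to stabilise positive character developing on C8. The forecaster expected that channel 1 would have the lower barrier, and it guessed a size for the gap between the two barriers.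

For the picture at each saddle point, bond orders are Wiberg bond orders in the IAO basis, at B3LYP-D3(BJ)/def2-SVP on the data set's geometries. In channel 2 the calculation gives three shares: C6-C5 has made 81% of its change in bond order at the transition state of channel 2, C6-H6 has made 34% of its change in bond order, and C8-H6 has made 25% of its change in bond order. For the ring bond and the arriving hydrogen, at the transition state of channel 2, C6-C5 is further along than C8-H6. In channel 1 the calculation finds that C8-O1 has made 71% of its change in bond order at the transition state of channel 1, C6-O1 has made 67% of its change in bond order, and C8-O2 has made 23% of its change in bond order. For the two bonds of O1, at the transition state of channel 1, C8-O1 and C6-O1 are about equally far along, and for the ring bond to O2, at the transition state of channel 1, C8-O1 is further along than C8-O2.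

The energies need a convention: the level is B3LYP-D3/TZVP in the gas phase and the energies are given in electronic energy, unless something else is named; a barrier is counted from the reactant as the data set optimised it on its own. The energies are the RGD1 data set's own, at B3LYP-D3/TZVP; the set assigned each saddle point to its reaction with a trained classifier and reports no path followed from any of them at a DFT level; bond orders and charges are ours, at B3LYP-D3(BJ)/def2-SVP on the data set's geometries. On which barrier lies where: the blind forecast that channel 1 would have the lower barrier holds: the barrier in electronic energy at B3LYP-D3/TZVP in the gas phase (above the reactant as the data set optimised it on its own) on channel 1, 82.3 kcal/mol, is lower than that on channel 2, 85.5 kcal/mol. By the calculation, the barrier in electronic energy at B3LYP-D3/TZVP in the gas phase (above the reactant as the data set optimised it on its own) of channel 2 lies 3.2 kcal/mol above that of channel 1. As a verdict, channel 1 is favoured over channel 2, of the channels that the data set holds from this reactant. On the size of the gap: the blind forecast of 7.0 kcal/mol for the gap by which channel 1 would lie below the other, both barriers taken in electronic energy at B3LYP-D3/TZVP in the gas phase (above the reactant as the data set optimised it on its own), came out 3.8 kcal/mol too large.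

What sets the two saddle points apart is asked one quantity at a time. For the two product sides, the calculation finds that the reaction energy in electronic energy at B3LYP-D3/TZVP in the gas phase (between the molecules of the two sides, each as the data set optimised it on its own) on channel 1, 30.3 kcal/mol, and that on channel 2, 29.7 kcal/mol, are about the same. On position, the transition state is central in both channels. On mean progress, the mean share of their change in bond order that the three forming and breaking bonds have made at the transition state of channel 2, 47%, is smaller than that at the transition state of channel 1, 54%. On how evenly the bonds share the change, the synchronicity at the transition state of channel 2, 0.63, is smaller than that at the transition state of channel 1, 0.72.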